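Two small molecules, one ring to close. I begin with the forecast and hold back every number.

The forecaster thought of a cycloaddition: an enol adding across the carbon-oxygen double bond of a cumulene.

Now I read the drawing myself. Partner A is `C/[CH:7]=[CH:4]\O`, which bears C4 and C7, and partner B is `N=[C:8]=[O:5]`, which bears O5 and C8. C4 carries the hydroxyl group and C7 carries the methyl group. C8 is bonded to the nitrogen and to O5. Two bonds form, C7-C8 and C4-O5. C4-C7 drops to a single bond, and C8-O5 drops to a single bond. The drawn product has a four-membered ring of C4, C7, C8 and O5, with the nitrogen outside the ring on C8. That much I can commit to from the structures alone.

Next, the reasoning from the structures. The forecaster reasoned that the hydroxyl group would push electron density to C7. It thought the central carbon C8 would be the electrophilic site. The forecaster expected C7-C8 to form first and to be advanced at the saddle point. It expected C4-O5 to stay long at that point. It guessed a distance for each of the two forming bonds. The forecaster argued that the carbon-oxygen bond of a cumulene would be a reluctant partner. It reasoned that the new ring would bring only a mild driving force. The forecaster guessed one figure for the barrier with no catalyst or solvent present. It concluded that the transition state would be central.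

Now I turn to the calculation, and I take one thing at a time. The saddle point has a single imaginary frequency of 785i cm-1.

I start at the carbon end of the new ring, where the optimised structure has a C7-C8 distance of 1.76 Å at the transition state. The forecast of 2.05 Å for C7-C8 was 0.29 Å too long. The end point for this pair of atoms is a C7-C8 distance of 1.53 Å at the product end of the path.

I move to the oxygen end, which shows a C4-O5 distance of 2.20 Å at the transition state. On this contact, the forecast of 2.45 Å for C4-O5 was 0.25 Å too long. Its end point is a C4-O5 distance of 1.46 Å at the product end of the path.

Distances are settled, so bonding comes next. By bond order is meant the Wiberg bond order in the IAO basis, by charge the IAO charge, at B3LYP-D3(BJ)/def2-SVP. The saddle point carries a C7-C8 bond order of 0.60 at the transition state and a C4-O5 bond order of 0.15. The two bonds already present carry a C4-C7 bond order of 1.18 and a C8-O5 bond order of 1.44. How far has each new bond come? C7-C8 has covered 63% of the way to its product bond order, and C4-O5 has covered 17% of the way to its product bond order. On average the two forming bonds stand at 40% of their change in bond order. As for the look of the saddle point, the blind forecast that the transition state would be central holds: this is a central transition state. C7-C8 is further along than C4-O5 at the transition state. I also note a synchronicity of 0.42 at the transition state.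

What about the electrons? Partner A has given up 0.41 e of charge at the transition state, and partner B has taken up 0.41 e of charge at the transition state. The frontier orbitals come next. The gap from the HOMO of partner A to the LUMO of partner B at B3LYP-D3(BJ)/def2-SVP, 6.0 eV, is smaller than the gap from the HOMO of partner B to the LUMO of partner A at B3LYP-D3(BJ)/def2-SVP, 9.4 eV.

Now I ask what all this costs. Energies are given in electronic energy at ωB97M-V/def2-TZVP//B3LYP-D3(BJ)/def2-SVP in the gas phase, unless something else is named, and a barrier is counted from the separated molecules. I split the cost between the two molecules. The electronic distortion energy of partner B at B3LYP-D3(BJ)/def2-SVP in the gas phase, 32.9 kcal/mol, is larger than that of partner A, 13.1 kcal/mol. The 13.1 kcal/mol of electronic energy to distort partner A, the 32.9 kcal/mol of electronic energy to distort partner B and the electronic interaction energy of -7.9 kcal/mol between them add up to the barrier of 38.1 kcal/mol in electronic energy above the separated molecules at B3LYP-D3(BJ)/def2-SVP in the gas phase.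

One figure remains. The climb comes out as a barrier in electronic energy above the separated molecules at ωB97M-V/def2-TZVP//B3LYP-D3(BJ)/def2-SVP in the gas phase that comes to 41.2 kcal/mol. The blind forecast of 30.0 kcal/mol for the barrier in electronic energy above the separated molecules at ωB97M-V/def2-TZVP//B3LYP-D3(BJ)/def2-SVP in the gas phase was 11.2 kcal/mol too low.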